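`C[c:9]1[n:8][n:3][cH:1][n:10][n:2]1.C1CC1[CH:11]=[CH2:4]>>C[C@@:9]12[N:8]=[N:3][C@@H:1]([N:10]=[N:2]1)[CH2:4][C@H:11]2C1CC1`

`C[c:9]1[n:8][n:3][cH:1][n:10][n:2]1.CS[CH:11]=[CH2:4]>>CS[C@H:11]1[C@:9]2(C)[N:8]=[N:3][C@@H:1]([N:10]=[N:2]2)[CH2:4]1`

As drawn, from left to right, either reaction is a Diels-Alder reaction of an azine with an alkene or allene.

One group separates the two structures: the cyclopropyl member has a cyclopropyl ring on C11, and the methylthio member has a methylthio group, joined through its sulfur, on that same carbon. Everything else is shared. The azine in both is a tetrazine, a six-membered ring of four nitrogens and two carbons, with a methyl group on one carbon and a hydrogen on the other. C9 bears the methyl group and C1 the hydrogen. The two carbons are linked through N8 and N3 along one side of the ring and through N2 and N10 along the other. In the alkene, C4 is the bare methylene end and C11 is the carbon with the group. In both reactions C9-C11 forms and C1-C4 forms, and no bond is drawn as breaking. The changed group therefore sits on an atom that gains a bond. C11-C4 drops to a single bond. N8-N3 and N2-N10 each rise to a double bond. C9-N8, C9-N2, N3-C1 and N10-C1 each drop to a single bond. Each product is a bicycle with C9 and C1 at the bridgeheads, joined by three two-atom bridges: N8 and N3, N2 and N10, C11 and C4.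

The two barriers have one kind of zero: the separated molecules; each structure is the one optimised at B3LYP-D3(BJ)/def2-SVP, whatever the level of its energy; electronic energy and the gas phase hold for every barrier here; which barrier is the lower is said only for gaps over 1.0 kcal/mol. At B3LYP-D3(BJ)/def2-SVP the calculation gives 10.0 kcal/mol for the cyclopropyl member and 8.7 kcal/mol for the methylthio member; between the two lies a gap of 1.3 kcal/mol, the methylthio member being the lower. The barriers at B3LYP-D3(BJ)/def2-TZVP are 13.5 kcal/mol for the cyclopropyl member and 12.9 kcal/mol for the methylthio member; at 0.6 kcal/mol apart the two are too close to call. From B3LYP-D3(BJ)/def2-SVP to B3LYP-D3(BJ)/def2-TZVP the cyclopropyl member's barrier moves by +3.5 kcal/mol and the methylthio member's by +4.2 kcal/mol; the gap, the methylthio member's barrier less the cyclopropyl member's, goes from -1.3 kcal/mol to -0.6 kcal/mol: a move of 0.7 kcal/mol. Across 406 counted pairs of 314 reactions in this class, the same change of level moves a barrier by 4.3 kcal/mol in the median and a pair's gap by 0.6 kcal/mol, sizes without sign; eight of ten gaps move by 1.3 kcal/mol or less; among the 254 pairs with a called gap at B3LYP-D3(BJ)/def2-SVP the order is the same at B3LYP-D3(BJ)/def2-TZVP for 203, the other way round for none and too close to call for 51; this pair is among those counted. With a further pair of the class in view, the estimate of the gap at B3LYP-D3(BJ)/def2-TZVP is the gap at B3LYP-D3(BJ)/def2-SVP, to within 1.3 kcal/mol in eight cases of ten; a barrier by itself moves by 4.3 kcal/mol in the median, at least twice as far as a gap (0.6 kcal/mol); the 1.3 kcal/mol comes from the spread of the gaps' moves and holds nothing of the error of either level. The gap of this pair moves by 0.7 kcal/mol, which lies within the 1.3 kcal/mol of eight in ten; and the order that is called at B3LYP-D3(BJ)/def2-SVP cannot be called at B3LYP-D3(BJ)/def2-TZVP.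

How often such an estimate holds was counted on some computed cases of the class; for further cases it may hold less often.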